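`C=C[C:9]#[N+:3][O-:2].C/[CH:4]=[CH:6]/C=O`

Look at the ring in which the bonds change: O2, N3, C9, C6 and C4, five reacting atoms closing up at the saddle point, where the aldehyde's carbonyl group lies s-trans to the reacting double bond beside it. Where do these atoms come from? Three of them belong to `C=C[C:9]#[N+:3][O-:2]`. There C9 carries a vinyl group and is triply bonded to N3, N3 bears the formal positive charge, and O2 bears the negative one. The other two belong to `C/[CH:4]=[CH:6]/C=O`, where C4 carries the methyl group and C6 the aldehyde group.

What has to happen for `C=C[C:9]1=[N:3][O:2][C@@H:4](C)[C@@H:6]1C=O` to result? C9-C6 forms and O2-C4 forms. Inside the partners, C9-N3 drops to a double bond and C6-C4 drops to a single bond. You can read all of that off the drawn structures. The vinyl group and the aldehyde group stay as they are drawn.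

Now to the energies, and you need a convention for them. Here it is: energies are given in electronic energy at B3LYP-D3(BJ)/def2-SVP in the gas phase, unless something else is named, and a barrier is counted from the separated molecules. At that same level the saddle point and the minima on both sides were optimised; each other level you will meet is a single point on those structures.

So what is open? How high is the barrier at the level of the geometries? What does the dispersion term do to it? And what does the change to each of the other levels do to the number?

Take the dispersion term to begin with: at B3LYP-D3(BJ)/def2-SVP, in electronic energy, the D3(BJ) dispersion term lowers the barrier, counted from the separated molecules, by 7.3 kcal/mol. Then change the level altogether. With the one basis set, in electronic energy in the gas phase, the change from B3LYP-D3(BJ)/def2-SVP to ωB97X-D/6-311+G(d,p)//B3LYP-D3(BJ)/def2-SVP raises the barrier, counted from the separated molecules, by 5.3 kcal/mol. And with the other basis set? There, in electronic energy in the gas phase, the change from B3LYP-D3(BJ)/def2-SVP to ωB97X-D/def2-TZVP//B3LYP-D3(BJ)/def2-SVP raises the barrier, counted from the separated molecules, by 7.1 kcal/mol.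

With the shifts in hand, you can take the barriers themselves. For the level of the geometries the calculation finds a 6.6 kcal/mol barrier in electronic energy above the separated molecules at B3LYP-D3(BJ)/def2-SVP in the gas phase. Leaving the dispersion term out, you have a 13.9 kcal/mol barrier in electronic energy above the separated molecules at B3LYP/def2-SVP//B3LYP-D3(BJ)/def2-SVP in the gas phase. Next in the order of levels comes an 11.8 kcal/mol barrier in electronic energy above the separated molecules at ωB97X-D/6-311+G(d,p)//B3LYP-D3(BJ)/def2-SVP in the gas phase. The remaining single point yields a 13.6 kcal/mol barrier in electronic energy above the separated molecules at ωB97X-D/def2-TZVP//B3LYP-D3(BJ)/def2-SVP in the gas phase.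

And what of the energy of the whole step, from the two molecules to the ring product? Keep the same order of levels. The computed value for the level of the geometries is a reaction energy of -39.7 kcal/mol in electronic energy between the separate, relaxed molecules of the two sides at B3LYP-D3(BJ)/def2-SVP in the gas phase. Beside it stands a reaction energy of -32.4 kcal/mol in electronic energy between the separate, relaxed molecules of the two sides at B3LYP/def2-SVP//B3LYP-D3(BJ)/def2-SVP in the gas phase. Then you meet a reaction energy of -43.5 kcal/mol in electronic energy between the separate, relaxed molecules of the two sides at ωB97X-D/6-311+G(d,p)//B3LYP-D3(BJ)/def2-SVP in the gas phase. The series closes with a reaction energy of -41.9 kcal/mol in electronic energy between the separate, relaxed molecules of the two sides at ωB97X-D/def2-TZVP//B3LYP-D3(BJ)/def2-SVP in the gas phase.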